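Start with what sits on the reacting atoms as drawn. In `C/[CH:7]=[S+:5]/[O-:3]`, C7 carries a methyl group and a hydrogen, S5 carries the formal positive charge and O3 the formal negative one. In `C=CC(=O)[CH:6]=[CH2:8]`, C6 stands next to the carbonyl group, with a second vinyl arm on the far side of that carbonyl, and C8 is a bare methylene end. What has to change? The full reaction is `C/[CH:7]=[S+:5]/[O-:3].C=CC(=O)[CH:6]=[CH2:8]>>C=CC(=O)[C@H:6]1[C@H:7](C)[S:5][O:3][CH2:8]1`.

As drawn, from left to right, this step is a 1,3-dipolar cycloaddition of a sulfine (a thiocarbonyl oxide) to an alkene.

C7-C6 and O3-C8 are the new bonds, and they close a five-membered ring of C6, C7, S5, O3 and C8. C7-S5 drops to a single bond, and C6-C8 drops to a single bond.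

The drawing puts no price on any of this, so what could be expected from it alone? The forecaster reasoned that the carbon-sulfur pi bond would be weak and easily sacrificed. The forecaster argued that a charge-rich sulfine oxygen and an activated vinyl arm should help the approach along. And the balance of the whole step? The forecaster reasoned that two strong single bonds would replace an alkene pi bond and a weak carbon-sulfur pi bond. The cost of the new ring and the lost charge separation of the dipole were expected to stand against that gain. A clearly downhill step should be the result.

A sceptic asks next what a barrier here refers to. Before any height is quoted, the terms come first: barriers are counted from the separated molecules; unless something else is named they are given in electronic energy, in the gas phase, at ωB97M-V/def2-TZVP//B3LYP-D3(BJ)/def2-SVP. The transition state computed for this step is the exo one.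

How high, then, is the saddle point? The calculation arrives at a 15.7 kcal/mol barrier in electronic energy above the separated molecules at ωB97M-V/def2-TZVP//B3LYP-D3(BJ)/def2-SVP in the gas phase. On that climb, the blind forecast of 15.0 kcal/mol for the barrier in electronic energy above the separated molecules at ωB97M-V/def2-TZVP//B3LYP-D3(BJ)/def2-SVP in the gas phase came out 0.7 kcal/mol too low, which counts as a hit.

Does that height belong to the saddle point alone, or to the method as well? On the geometries optimised at B3LYP-D3(BJ)/def2-SVP, the saddle point's and those of the minima on both sides, the barrier in electronic energy above the separated molecules in the gas phase comes to 4.2 kcal/mol at B3LYP-D3(BJ)/def2-SVP, 7.4 kcal/mol at M06-2X/6-31G(d), 9.7 kcal/mol at ωB97X-D/def2-SVP and 15.7 kcal/mol at ωB97M-V/def2-TZVP.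

How far does each method sit from the one that made the geometries? Set against B3LYP-D3(BJ)/def2-SVP, M06-2X/6-31G(d)//B3LYP-D3(BJ)/def2-SVP raises the barrier, counted from the separated molecules, by 3.2 kcal/mol, both in electronic energy in the gas phase. Beside that stands a second comparison: set against B3LYP-D3(BJ)/def2-SVP, ωB97X-D/def2-SVP//B3LYP-D3(BJ)/def2-SVP raises the barrier, counted from the separated molecules, by 5.5 kcal/mol, both in electronic energy in the gas phase.

Last, what does a surrounding medium do to the height? Going from the gas phase to a conductor-like polarizable continuum model of acetonitrile at B3LYP-D3(BJ)/def2-SVP, in electronic energy, raises the barrier, counted from the separated molecules, by 3.1 kcal/mol. With a different continuum treatment of that solvent, going from the gas phase to the SMD (solvation model based on density) continuum model of acetonitrile at B3LYP-D3(BJ)/def2-SVP, in electronic energy, raises the barrier, counted from the separated molecules, by 2.3 kcal/mol. The other solvent comes in the same two treatments: going from the gas phase to a conductor-like polarizable continuum model of toluene at B3LYP-D3(BJ)/def2-SVP, in electronic energy, raises the barrier, counted from the separated molecules, by 1.6 kcal/mol, and going from the gas phase to the SMD (solvation model based on density) continuum model of toluene at B3LYP-D3(BJ)/def2-SVP, in electronic energy, raises the barrier, counted from the separated molecules, by 1.5 kcal/mol.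

Where does the step lead? The path has a reaction energy in electronic energy between the minima at the two ends of the path at B3LYP-D3(BJ)/def2-SVP in the gas phase that comes to -33.7 kcal/mol. It also has a reaction energy in electronic energy between the minima at the two ends of the path at ωB97M-V/def2-TZVP//B3LYP-D3(BJ)/def2-SVP in the gas phase that comes to -28.5 kcal/mol. The step shows a reaction energy in electronic energy between the separate, relaxed molecules of the two sides at ωB97M-V/def2-TZVP//B3LYP-D3(BJ)/def2-SVP in the gas phase that comes to -34.1 kcal/mol. The blind forecast of -33.0 kcal/mol for the reaction energy in electronic energy between the separate, relaxed molecules of the two sides at ωB97M-V/def2-TZVP//B3LYP-D3(BJ)/def2-SVP in the gas phase came out 1.1 kcal/mol too high, which counts as a hit.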